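`C/[CH:9]=[C:3](\C)C[NH:4][C:8](=O)O`

C8-C9 has to form, N4-C3 has to form and N4-C8 has to break in the reaction `C/[CH:9]=[C:3](\C)C[NH:4][C:8](=O)O>>C[CH:9]([C:8](=O)O)[C:3]1(C)C[NH:4]1`. The steps classed with this one are steps that start from one molecule, taken from two public data sets and computed anew; they share one pattern of bonds with it: a carbon-carbon bond forms, a carbon-nitrogen bond forms, a carbon-nitrogen bond breaks and a carbon-carbon double bond becomes a single bond. For the class it counts which bonds change and which of them share an atom, nothing else in the molecule; no member has more than 10 non-hydrogen atoms. The reactant is a carbamic acid: N4 carries one hydrogen, the carboxyl carbon C8 with its carbonyl oxygen and hydroxyl group, and a methylene group that links it to the alkene carbon C3. C3 bears that methylene group and a methyl group; its double-bond partner C9 bears one hydrogen and a methyl group, and the two methyl groups are drawn cis. The carboxyl carbon C8 passes from N4 to C9, and C3-C9 drops to a single bond. At the saddle point the reacting atoms N4, C8, C9 and C3 form a ring of four atoms. The product is an aziridine: a three-membered ring of N4, C3 and the methylene carbon, in which N4 bears one hydrogen and C3 bears a methyl group and C9 outside the ring. C9 now bears one hydrogen, a methyl group and the carboxylic acid group of C8. The geometries come from B3LYP-D3(BJ)/def2-SVP; the barriers, electronic energies in the gas phase, count from the minimum at the reactant end of the path. This step's barrier is 77.7 kcal/mol at B3LYP/def2-SVP and 76.2 kcal/mol at B3LYP-D3(BJ)/def2-SVP: it moves by -1.5 kcal/mol. The class's own record, 182 steps computed alike: a median move of -0.7 kcal/mol, eight of ten from -1.8 kcal/mol to +0.2 kcal/mol: this step lies inside that span. Here the allowance outweighs the class's median move, -0.7 kcal/mol; take the barrier at B3LYP/def2-SVP of a next step computed alike and add the median of its class; the barrier at B3LYP-D3(BJ)/def2-SVP should lie within 1.1 kcal/mol of that: the sum lay that near in eight of ten or more of the steps counted. If nothing is added, this step's barrier at B3LYP/def2-SVP is 1.5 kcal/mol off the one at B3LYP-D3(BJ)/def2-SVP; adding the median gives 77.0 kcal/mol and leaves 0.8 kcal/mol: within the allowance. This step is one of the 182 steps counted.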